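I start with what is drawn. The diene is `[CH2:4]=[CH:2]/[CH:3]=[CH:7]/C`. Its four chain carbons run C4, C2, C3, C7. A methyl group sits on C7, and C4 is a bare methylene end. The partner is `O=C1[CH:9]=[CH:5]C(=O)N1C1CC1`. Its five-membered imide ring holds one carbon-carbon double bond, between C5 and C9. Each of these two carbons stands next to a carbonyl group. The nitrogen between the carbonyl groups bears a cyclopropyl ring, and it touches neither C5 nor C9.

Now I pair up the ends. C4 meets C9, and C7 meets C5. C4-C9 forms. C7-C5 forms. C2-C3 rises to a double bond. C4-C2 drops to a single bond. C3-C7 drops to a single bond. C9-C5 drops to a single bond. In the transition state the reacting atoms form a ring of six atoms: C4, C9, C5, C7, C3 and C2. For the endo path the labelled reaction is `C/[CH:7]=[CH:3]/[CH:2]=[CH2:4].O=C1N(C2CC2)C(=O)[CH:5]=[CH:9]1>>C[C@@H:7]1[CH:3]=[CH:2][CH2:4][C@@H:9]2C(=O)N(C3CC3)C(=O)[C@H:5]12`.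

Where is the fork? It lies in the name of the path, and both paths make and lose the same bonds. One path is endo and ends at `C[C@@H:7]1[CH:3]=[CH:2][CH2:4][C@@H:9]2C(=O)N(C3CC3)C(=O)[C@H:5]12`. The other is exo and ends at `C[C@H:7]1[CH:3]=[CH:2][CH2:4][C@@H:9]2C(=O)N(C3CC3)C(=O)[C@@H:5]21`. As drawn, the two products differ in the configuration at C7.

What would one expect from the structures alone? The forecaster reasoned that in the endo arrangement the two carbonyl groups would interact with the inner diene carbons C3 and C2. The forecaster expected that attraction between the imide ring and the diene would also help the endo arrangement. It reasoned that the methyl group on C7 would come nearer the carbonyl group next to C5 there, at a mild cost. The forecaster judged that this methyl group would be undemanding on an open chain. The forecaster expected that the attraction would outweigh that cost. The forecaster expected that the endo path would have the lower barrier by a modest margin. It also guessed a definite figure for that margin.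

Now the energies: the level is ωB97M-V/def2-TZVP//B3LYP-D3(BJ)/def2-SVP in the gas phase and the energies are given in electronic energy, unless something else is named; a barrier is counted from the separated molecules. The blind forecast that the endo path would have the lower barrier holds: the barrier in electronic energy above the separated molecules at ωB97M-V/def2-TZVP//B3LYP-D3(BJ)/def2-SVP in the gas phase on the exo path, 13.3 kcal/mol, is higher than that on the endo path, 10.4 kcal/mol. As for the margin, the blind forecast of 2.0 kcal/mol for the gap by which the endo path would lie below the other, both barriers taken in electronic energy above the separated molecules at ωB97M-V/def2-TZVP//B3LYP-D3(BJ)/def2-SVP in the gas phase, came out 0.9 kcal/mol too small, which counts as a hit.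

I set the two barriers side by side. Here the barrier in electronic energy above the separated molecules at ωB97M-V/def2-TZVP//B3LYP-D3(BJ)/def2-SVP in the gas phase of the endo path lies 2.9 kcal/mol below that of the exo path. With that gap in hand, the endo path is favoured over the exo path, of the paths computed.

Next I look inside the two transition states. I need a measure of bond change for that. The bond orders are of Wiberg's kind, in the IAO basis, at B3LYP-D3(BJ)/def2-SVP. I keep the two new bonds apart, the one at the bare end C4 and the one at the methyl-bearing C7. For the endo path, C7-C5 at the endo transition state, 2.34 Å, is longer than C4-C9, 2.21 Å. For the exo path, C7-C5 at the exo transition state, 2.37 Å, is longer than C4-C9, 2.20 Å. Now I lay the two saddle points over each other: the two paths are about the same in the C4-C9 distance, the C7-C5 distance, the mean share of their change in bond order that the two forming bonds have made and the synchronicity, all at the transition state. I also place them along their paths. Here the transition state is early in both paths.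

Then I go to the end of each path. The new six-membered ring keeps one double bond, between C3 and C2, and it shares C5 and C9 with the imide ring. Both products have this skeleton. For the two products, the reaction energy in electronic energy between the separate, relaxed molecules of the two sides at ωB97M-V/def2-TZVP//B3LYP-D3(BJ)/def2-SVP in the gas phase on the exo path, -47.7 kcal/mol, and that on the endo path, -48.4 kcal/mol, are about the same.

One more pair of barriers remains. The barrier in electronic energy above the separated molecules at B3LYP-D3(BJ)/def2-SVP in the gas phase on the endo path, 3.4 kcal/mol, is lower than that on the exo path, 5.9 kcal/mol.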